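Nothing changes in the connectivity of either compound in this note: every bond stays as drawn, and the form at the end carries the same drawing as the form at the start. The first is molecule A, `[cH:2]1[c:5]([c:7](cc(c1OC)Cl)[Cl:3])-[c:1]1[n:8]c(nc2[nH]cc([F:6])[c:4]21)C`, a benzene ring with a methoxy group and chlorines, joined to a pyrimidine ring fused to a pyrrole ring that carries a fluorine. The other is molecule B, `[C@@H:14]([n:17]1cn[n:16][c:11]1-[c:18]1[c:12](c(Cl)cc[cH:15]1)[Cl:10])(C)c1ccccc1`, a benzene ring with chlorines, joined to a triazole ring whose nitrogen carries a phenylethyl group. In each the step is the passage of two linked aromatic rings through one plane. Each axis has a benzene ring at one end and a ring holding nitrogen atoms at the other. Both energies and geometries stem from OrbMol v2 (a neural network potential). Keep the drawings beside you and start with the flanks of each axis. Around C1-C5 of molecule A, C7 bears a chlorine, C2 bears a hydrogen, C4 belongs to a fused ring and N8 is bare. Around C11-C18 of molecule B, N17 bears a branched alkyl carbon, N16 is bare, C12 bears a chlorine and C15 bears a hydrogen. The benzene ends read alike, and each partner ring offers an unsubstituted nitrogen on one flank. The difference lies on the far flank of the partner ring: a ring-fusion carbon in molecule A, and a nitrogen with a side chain in molecule B. I take molecule A first. Values are gas-phase electronic energy, measured from the starting form. The step takes a barrier of 7.7 kcal/mol for molecule A. A single starting conformer stands behind each barrier. The end minus the start of molecule A comes to 0.0 kcal/mol, and the two count as level. The twist about C1-C5 of molecule A goes from about 55° in the starting form to 0° at the top of the barrier and to about 55° in the final form. Which atoms meet as the rings pass each other? In the flat form of molecule A C4 lines up with C2, and N8 with C7. On the fused edge, the fluorine hangs from the carbon bonded to C4. Where C4 of molecule A passes C2, F6···H2 closes to 1.90 Å at the top of the barrier. On the edge where N8 of molecule A faces C7, the closest contact at the top of the barrier is N8···Cl3 at 2.83 Å. C1-C5 of molecule A reads 1.50 Å at the top of the barrier, against 1.49 Å in the starting form and 1.49 Å in the final form. The potential was built to copy ωB97M-V in def2-TZVPD. Now read the triazole compound in the same order. Its turn costs a 12.8 kcal/mol barrier for molecule B, set against a barrier of 11.2 kcal/mol for the way back of molecule B. The end of molecule B lies 1.6 kcal/mol above the start. The twist about C11-C18 of molecule B moves from about 70° through 0° at the top of the barrier to about 70°. At the top of the barrier N17 of molecule B faces C15 and N16 faces C12. Here the contact to watch starts on the side chain, where H14 sits on the branched carbon bonded to N17. At the top of the barrier, where N17 of molecule B meets C15, H14···H15 is down to 1.85 Å. Where N16 of molecule B passes C12, N16···Cl10 closes to 2.83 Å at the top of the barrier. C11-C18 of molecule B moves from 1.48 Å through 1.49 Å at the top of the barrier to 1.48 Å. A single saddle point was located for each molecule, and more may exist. Now lay the barriers of this note side by side. From molecule A to molecule B the barrier goes up by 5.1 kcal/mol. The methoxy group of molecule A and the phenyl ring of molecule B both lie away from the axis, and the partner rings themselves carry different atoms. These molecules differ in more than the groups beside the axis.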